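Student: How high is the barrier of this step, when one saddle point can be quoted as so many different numbers?

Tutor: Start with what is drawn: `C[N-:6][N+:8]#[C:9]C(F)(F)F.C[C:3](C)=[CH:5]C1CC1>>C[N:6]1[N:8]=[C:9](C(F)(F)F)[C@@H:5](C2CC2)[C:3]1(C)C`. C9 carries the trifluoromethyl group and N6 carries a methyl group. N6 bears the formal negative charge and N8 the formal positive one. On the alkene, C3 carries two methyl groups, while C5 carries a cyclopropyl group and one hydrogen. The bonds C9-C5 and N6-C3 form, C5-C3 drops to a single bond, N8-C9 drops from a triple to a double bond, and a ring of five atoms closes.

As drawn, from left to right, this step is a 1,3-dipolar cycloaddition of a nitrile imine to an alkene.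

From these structures alone, a forecaster made two estimates. The forecaster reasoned that the trifluoromethyl group on C9 would pull electron density from the dipole. It reasoned that donation from the alkene into the dipole would ease the barrier. It thought that the two methyl groups on C3 and the cyclopropyl group on C5 would work against that. The forecaster argued that two new sigma bonds and the loss of the charge-separated dipole would release a great deal of energy. It expected the same substituents to trim that release.

Before any energy, one convention: unless something else is named, an energy here is an electronic energy at ωB97M-V/def2-TZVP on geometries from B3LYP-D3(BJ)/def2-SVP in the gas phase and a barrier is counted from the separated molecules. The saddle point of this step carries an 8.1 kcal/mol barrier in electronic energy above the separated molecules at ωB97M-V/def2-TZVP//B3LYP-D3(BJ)/def2-SVP in the gas phase. As for the climb itself, the blind forecast of 12.0 kcal/mol for the barrier in electronic energy above the separated molecules at ωB97M-V/def2-TZVP//B3LYP-D3(BJ)/def2-SVP in the gas phase lies 3.9 kcal/mol over the calculated value.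

Now take the kinds of energy in turn. With zero-point energy, the step has an 8.6 kcal/mol barrier in electronic energy with zero-point energy above the separated molecules at ωB97M-V/def2-TZVP//B3LYP-D3(BJ)/def2-SVP in the gas phase. In enthalpy, it has an 8.4 kcal/mol barrier in enthalpy above the separated molecules at ωB97M-V/def2-TZVP//B3LYP-D3(BJ)/def2-SVP in the gas phase. The free energy of activation is the gap in Gibbs free energy between the saddle point and the starting molecules, taken at a stated temperature and standard state. The harmonic treatment gives a 22.0 kcal/mol barrier in free energy (harmonic, 1 atm) above the separated molecules at ωB97M-V/def2-TZVP//B3LYP-D3(BJ)/def2-SVP in the gas phase. The treatment of the low modes after Grimme gives a 22.6 kcal/mol barrier in free energy (low modes after Grimme, 1 atm) above the separated molecules at ωB97M-V/def2-TZVP//B3LYP-D3(BJ)/def2-SVP in the gas phase. Now the standard state changes, and the step shows a 20.1 kcal/mol barrier in free energy (harmonic, 1 M) above the separated molecules at ωB97M-V/def2-TZVP//B3LYP-D3(BJ)/def2-SVP in the gas phase, or a 20.7 kcal/mol barrier in free energy (low modes after Grimme, 1 M) above the separated molecules at ωB97M-V/def2-TZVP//B3LYP-D3(BJ)/def2-SVP in the gas phase.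

Next, hold the structures still and change the method. Keeping the structures of the saddle point and of the minima on both sides as B3LYP-D3(BJ)/def2-SVP gave them, the barrier in electronic energy above the separated molecules in the gas phase is 2.6 kcal/mol at B3LYP-D3(BJ)/def2-SVP, 6.9 kcal/mol at B3LYP-D3(BJ)/def2-TZVP, 7.1 kcal/mol at M06-2X/6-311+G(d,p), 6.9 kcal/mol at PBE0-D3(BJ)/def2-TZVP and 8.1 kcal/mol at ωB97M-V/def2-TZVP. Three shifts start from the geometry's own level. First, going from B3LYP-D3(BJ)/def2-SVP to B3LYP-D3(BJ)/def2-TZVP//B3LYP-D3(BJ)/def2-SVP, in electronic energy in the gas phase, raises the barrier, counted from the separated molecules, by 4.3 kcal/mol. Second, going from B3LYP-D3(BJ)/def2-SVP to M06-2X/6-311+G(d,p)//B3LYP-D3(BJ)/def2-SVP, in electronic energy in the gas phase, raises the barrier, counted from the separated molecules, by 4.5 kcal/mol. Third, going from B3LYP-D3(BJ)/def2-SVP to PBE0-D3(BJ)/def2-TZVP//B3LYP-D3(BJ)/def2-SVP, in electronic energy in the gas phase, raises the barrier, counted from the separated molecules, by 4.3 kcal/mol.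

Two solvents, each with two continuum models, come last. For the first solvent, going from the gas phase to a conductor-like polarizable continuum model of toluene at B3LYP-D3(BJ)/def2-SVP, in electronic energy, raises the barrier, counted from the separated molecules, by 1.4 kcal/mol, and going from the gas phase to the SMD (solvation model based on density) continuum model of toluene at B3LYP-D3(BJ)/def2-SVP, in electronic energy, raises the barrier, counted from the separated molecules, by 1.7 kcal/mol. For the second, going from the gas phase to a conductor-like polarizable continuum model of acetonitrile at B3LYP-D3(BJ)/def2-SVP, in electronic energy, raises the barrier, counted from the separated molecules, by 2.4 kcal/mol, and going from the gas phase to the SMD (solvation model based on density) continuum model of acetonitrile at B3LYP-D3(BJ)/def2-SVP, in electronic energy, raises the barrier, counted from the separated molecules, by 2.6 kcal/mol.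

And where does the step lead? The path has a reaction energy of -70.1 kcal/mol in electronic energy between the minima at the two ends of the path at ωB97M-V/def2-TZVP//B3LYP-D3(BJ)/def2-SVP in the gas phase. The same path also has a reaction energy of -62.5 kcal/mol in electronic energy between the minima at the two ends of the path at B3LYP-D3(BJ)/def2-SVP in the gas phase. The step shows a reaction energy of -75.1 kcal/mol in electronic energy between the separate, relaxed molecules of the two sides at ωB97M-V/def2-TZVP//B3LYP-D3(BJ)/def2-SVP in the gas phase. The blind forecast of -42.0 kcal/mol for the reaction energy in electronic energy between the separate, relaxed molecules of the two sides at ωB97M-V/def2-TZVP//B3LYP-D3(BJ)/def2-SVP in the gas phase lies 33.1 kcal/mol over the calculated value.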